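Draw the two reactions side by side and the difference is one group on one ring carbon. The five-membered rings are `CO[C:9]1=[CH:2][CH:4]=[CH:3]C1` and `C[C:9]1=[CH:2][CH:4]=[CH:3]C1`, and both meet the same partner, `[CH2:6]=[C:7](F)C=O`. The methoxy member carries an oxygen-linked methyl on C9, and the methyl member carries a plain methyl there. C9 gains a bond, so the change sits directly on a reacting atom. Two bonds form: C9-C6, to the bare methylene end of the partner, and C3-C7, to the carbon that bears the fluorine and the aldehyde. C2-C4 rises to a double bond, while C9-C2, C4-C3 and C6-C7 each drop to a single bond. In both members the reacting atoms form a ring of six atoms, on the exo path, with the aldehyde's carbonyl group s-cis to the C6-C7 double bond.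

From the structures one would expect both groups to push electron density into the ring. The forecaster reasoned that the oxygen lone pair would do this more strongly than a methyl group. It thought a raised occupied orbital would interact better with the low empty orbital of the partner. The forecaster reasoned that a donor on C9 would make C3 the most nucleophilic end and C6 the most electrophilic carbon of the partner. The forecaster argued that joining C3 to C7 and C9 to C6 would blunt part of the methoxy advantage. The forecaster concluded that the methoxy diene would keep a lead all the same.

Unless something else is named, an energy here is an electronic energy at ωB97M-V/def2-TZVP on geometries from B3LYP-D3(BJ)/def2-SVP in the gas phase, and a barrier is counted from the separated molecules. The blind forecast that the methoxy member would have the lower barrier does not hold: the barrier in electronic energy above the separated molecules at ωB97M-V/def2-TZVP//B3LYP-D3(BJ)/def2-SVP in the gas phase for the methoxy member, 12.6 kcal/mol, is higher than that for the methyl member, 11.4 kcal/mol. From one member to the other, the barrier in electronic energy above the separated molecules at ωB97M-V/def2-TZVP//B3LYP-D3(BJ)/def2-SVP in the gas phase of the methoxy member lies 1.2 kcal/mol above that of the methyl member. As for the size of that gap, the blind forecast of 1.5 kcal/mol for the gap by which the methoxy member would lie below the other, both barriers taken in electronic energy above the separated molecules at ωB97M-V/def2-TZVP//B3LYP-D3(BJ)/def2-SVP in the gas phase, came out 2.7 kcal/mol too large.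

Now to the transition states themselves. By bond order is meant the Wiberg bond order in the IAO basis, by charge the IAO charge, at B3LYP-D3(BJ)/def2-SVP. The transition state is early in both members. The group sits on C9. The bond to ask about next is C9-C6. The two members are about the same in the share of its change in bond order that C9-C6 has made, the charge on C3 and the charge on C7, all at the transition state. The other new bond is C3-C7. Here the share of its change in bond order that C3-C7 has made at the transition state of the methoxy member, 30%, is larger than that at the transition state of the methyl member, 24%. At the transition state of the methyl member, C9-C6 is further along than C3-C7.

Charges come next, beginning at the carbon that carries the group: the charge on C9 at the transition state of the methoxy member, 0.24 e, is more positive than that at the transition state of the methyl member, 0.06 e. Its bonding partner is C6, and there the charge on C6 at the transition state of the methyl member, -0.28 e, is more positive than that at the transition state of the methoxy member, -0.31 e.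

At the far end of the step, the reaction energy in electronic energy between the separate, relaxed molecules of the two sides at ωB97M-V/def2-TZVP//B3LYP-D3(BJ)/def2-SVP in the gas phase for the methoxy member, -29.6 kcal/mol, is higher than that for the methyl member, -32.5 kcal/mol. A last look goes to the barriers on the method that made the geometries: the barrier in electronic energy above the separated molecules at B3LYP-D3(BJ)/def2-SVP in the gas phase for the methyl member, 5.0 kcal/mol, is lower than that for the methoxy member, 6.6 kcal/mol.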